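In `Fc1ccc([N:2]=[N+:7]=[N-:6])cc1` the para-fluorophenyl ring sits on N2, N7 is the central azide nitrogen and N6 the terminal one. In `COC(=O)CC[C:8]#[CH:5]` C5 carries hydrogen, while C8 carries a chain of two methylene groups ending in the methyl ester group. The product, `COC(=O)CC[c:8]1[n:6][n:7][n:2](-c2ccc(F)cc2)[cH:5]1`, is a five-membered ring holding both substituents. Two bonds form in this step, N2-C5 and N6-C8. The step drawn here, read from left to right, is a 1,3-dipolar cycloaddition of an azide to an alkyne.

The forecaster reasoned that the ester group would be too remote to conjugate with the alkyne. The alkyne should therefore count as unactivated, and the para fluorine should only weakly perturb an ordinary aryl azide. The forecaster reasoned that bending both partners would cost distortion energy. It expected the orbital stabilization to stay small because the frontier gap should be large. The forecaster also expected the step to release energy, since two sigma bonds should replace two pi bonds and a triazole ring should be gained.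

For everything that follows, the level is ωB97M-V/def2-TZVP//B3LYP-D3(BJ)/def2-SVP in the gas phase, the energies are given in electronic energy and a barrier is counted from the separated molecules, unless something else is named. The calculation finds a barrier of 19.7 kcal/mol in electronic energy above the separated molecules at ωB97M-V/def2-TZVP//B3LYP-D3(BJ)/def2-SVP in the gas phase. On the height of this saddle point, the blind forecast of 26.0 kcal/mol for the barrier in electronic energy above the separated molecules at ωB97M-V/def2-TZVP//B3LYP-D3(BJ)/def2-SVP in the gas phase turned out 6.3 kcal/mol too high.

The same saddle point can be quoted in other kinds of energy. Zero-point energy is the first addition, and it brings a barrier of 21.1 kcal/mol in electronic energy with zero-point energy above the separated molecules at ωB97M-V/def2-TZVP//B3LYP-D3(BJ)/def2-SVP in the gas phase. The enthalpy of activation is the enthalpy difference between the saddle point and the separated molecules, with vibrational and thermal terms included. That quantity comes out as a barrier of 20.5 kcal/mol in enthalpy above the separated molecules at ωB97M-V/def2-TZVP//B3LYP-D3(BJ)/def2-SVP in the gas phase. Free energy is the next kind, and the harmonic treatment yields a barrier of 34.8 kcal/mol in free energy (harmonic, 1 atm) above the separated molecules at ωB97M-V/def2-TZVP//B3LYP-D3(BJ)/def2-SVP in the gas phase. With the low modes handled after Grimme, the figure becomes a barrier of 35.7 kcal/mol in free energy (low modes after Grimme, 1 atm) above the separated molecules at ωB97M-V/def2-TZVP//B3LYP-D3(BJ)/def2-SVP in the gas phase. The standard state is the remaining choice, and the harmonic treatment then gives a barrier of 32.9 kcal/mol in free energy (harmonic, 1 M) above the separated molecules at ωB97M-V/def2-TZVP//B3LYP-D3(BJ)/def2-SVP in the gas phase. Its counterpart with the Grimme treatment is a barrier of 33.8 kcal/mol in free energy (low modes after Grimme, 1 M) above the separated molecules at ωB97M-V/def2-TZVP//B3LYP-D3(BJ)/def2-SVP in the gas phase.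

The structures can also stay fixed while the method changes. Keeping the structures of the saddle point and of the minima on both sides as B3LYP-D3(BJ)/def2-SVP gave them, the barrier in electronic energy above the separated molecules in the gas phase is 13.3 kcal/mol at B3LYP-D3(BJ)/def2-SVP, 18.1 kcal/mol at B3LYP-D3(BJ)/def2-TZVP, 17.3 kcal/mol at M06-2X/6-31G(d), 23.0 kcal/mol at M06-2X/def2-TZVP and 19.7 kcal/mol at ωB97M-V/def2-TZVP. Set against the geometry's own level, going from B3LYP-D3(BJ)/def2-SVP to B3LYP-D3(BJ)/def2-TZVP//B3LYP-D3(BJ)/def2-SVP, in electronic energy in the gas phase, raises the barrier, counted from the separated molecules, by 4.8 kcal/mol. A second comparison of this sort is that going from B3LYP-D3(BJ)/def2-SVP to M06-2X/6-31G(d)//B3LYP-D3(BJ)/def2-SVP, in electronic energy in the gas phase, raises the barrier, counted from the separated molecules, by 4.0 kcal/mol. A third is that going from B3LYP-D3(BJ)/def2-SVP to M06-2X/def2-TZVP//B3LYP-D3(BJ)/def2-SVP, in electronic energy in the gas phase, raises the barrier, counted from the separated molecules, by 9.7 kcal/mol.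

Continuum solvent models come at the end of this survey. In one treatment, going from the gas phase to a conductor-like polarizable continuum model of acetonitrile at B3LYP-D3(BJ)/def2-SVP, in electronic energy, raises the barrier, counted from the separated molecules, by 3.1 kcal/mol, and in another, going from the gas phase to the SMD (solvation model based on density) continuum model of acetonitrile at B3LYP-D3(BJ)/def2-SVP, in electronic energy, raises the barrier, counted from the separated molecules, by 1.8 kcal/mol. Turning to the remaining pair, going from the gas phase to a conductor-like polarizable continuum model of toluene at B3LYP-D3(BJ)/def2-SVP, in electronic energy, raises the barrier, counted from the separated molecules, by 1.8 kcal/mol, while going from the gas phase to the SMD (solvation model based on density) continuum model of toluene at B3LYP-D3(BJ)/def2-SVP, in electronic energy, moves the barrier, counted from the separated molecules, by 0.5 kcal/mol: the two values count as about the same.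

The step leads to the triazole product. The geometry's own level gives a -63.9 kcal/mol reaction energy in electronic energy between the minima at the two ends of the path at B3LYP-D3(BJ)/def2-SVP in the gas phase. The path ends with a -67.4 kcal/mol reaction energy in electronic energy between the minima at the two ends of the path at ωB97M-V/def2-TZVP//B3LYP-D3(BJ)/def2-SVP in the gas phase. The free molecules give a -72.6 kcal/mol reaction energy in electronic energy between the separate, relaxed molecules of the two sides at ωB97M-V/def2-TZVP//B3LYP-D3(BJ)/def2-SVP in the gas phase. The blind forecast of -52.0 kcal/mol for the reaction energy in electronic energy between the separate, relaxed molecules of the two sides at ωB97M-V/def2-TZVP//B3LYP-D3(BJ)/def2-SVP in the gas phase turned out 20.6 kcal/mol too high.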